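The forecaster could see the drawn reaction and the list of bonds that change, but it could see no number of the calculation. The reaction as drawn is `CC(=O)N/[CH:1]=[CH:4]/C.[H][H]>>CC(=O)N[CH2:1][CH2:4]C`. Partner A is `[H][H]`, which bears Ha and Hb, and partner B is `C/[CH:4]=[CH:1]/NC(C)=O`, which bears C1 and C4. On partner B, C1 carries the amide nitrogen and C4 carries a methyl group, and the two carbons share the double bond. Partner A has one bond, Hb-Ha. Two bonds form in this step, C1-Hb and C4-Ha, while Hb-Ha breaks and C1-C4 drops to a single bond.

How high should the climb be? The forecaster reasoned that dihydrogen adding across a double bond through four centres would be orbitally very unfavourable. It reasoned that the filled orbitals of the partners would meet a poor match in that arrangement. It thought that the lone pair on the nitrogen should polarise the double bond. The forecaster pictured Ha moving toward C4 as a proton and Hb arriving at C1 as a hydride-like fragment. That relief should ease the path, but the forecaster argued that the four-centre problem would remain. The methyl group on C4 was thought to be a weak donor. The forecaster concluded with one figure for the barrier.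

What should the transition state look like? Hb-Ha should be stretched past its equilibrium length and still unsevered there. C1-Hb should still be a stretched forming bond at that point. The forecaster judged that heavy stretching on both sides would make the transition state central.

Now the calculation, and the height first. What follows is electronic energy at ωB97M-V/def2-TZVP on geometries from B3LYP-D3(BJ)/def2-SVP in the gas phase wherever nothing else is named, with each barrier counted from the separated molecules. A first value for the climb is a barrier of 93.2 kcal/mol in electronic energy above the separated molecules at B3LYP-D3(BJ)/def2-SVP in the gas phase. The second value is a barrier of 97.6 kcal/mol in electronic energy above the separated molecules at ωB97M-V/def2-TZVP//B3LYP-D3(BJ)/def2-SVP in the gas phase. The blind forecast of 88.0 kcal/mol for the barrier in electronic energy above the separated molecules at ωB97M-V/def2-TZVP//B3LYP-D3(BJ)/def2-SVP in the gas phase came out 9.6 kcal/mol too low.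

Which partner pays for the climb? The electronic distortion energy of partner B at B3LYP-D3(BJ)/def2-SVP in the gas phase, 81.6 kcal/mol, is larger than that of partner A, 12.0 kcal/mol. Beside these two stands an electronic interaction energy of -0.3 kcal/mol between the two distorted partners at the transition state at B3LYP-D3(BJ)/def2-SVP in the gas phase.

What does the optimised structure show for the bond that breaks? The Hb-Ha contact shows an Hb-Ha distance of 0.76 Å at the reactant end of the path and then an Hb-Ha distance of 0.97 Å at the transition state. The forecast of 1.05 Å for Hb-Ha came out 0.08 Å too long, which counts as a hit.

And the bonds that form? On the side of the amide nitrogen the saddle point has a C1-Hb distance of 1.61 Å. The forecast of 1.55 Å for C1-Hb came out 0.06 Å too short, which counts as a hit. C1-Hb at the transition state, 1.61 Å, and C4-Ha, 1.62 Å, are about the same. Then come a C1-Hb distance of 1.10 Å at the product end of the path and a C4-Ha distance of 1.10 Å.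

Last, the bonds in terms of order. The bond orders are of Wiberg's kind, in the IAO basis and the charges are IAO charges, at B3LYP-D3(BJ)/def2-SVP. How far have they come at the saddle point? The two forming bonds carry a C1-Hb bond order of 0.41 at the transition state and a C4-Ha bond order of 0.42, and the breaking one carries an Hb-Ha bond order of 0.49. The carbon-carbon bond stands at a C1-C4 bond order of 1.40. The three forming and breaking bonds have made 46% of their change in bond order on average, beside a synchronicity of 0.94 at the transition state. The path has a single stage, and along the path C4-Ha and C1-Hb change together.

As to the look of the transition state, the blind forecast that the transition state would be central holds: the transition state is central.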